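The two starting molecules are read as drawn. The diene `[CH2:5]=[CH:7][CH:6]=[CH2:2]` has four carbons and no substituent at all; its two methylene ends are C5 and C2, and the inner carbons are C7 and C6. The partner, `O=C1CCC[C:1](Cl)=[CH:3]1`, is a six-membered ring that holds a ketone and one carbon-carbon double bond, C3-C1. C3 stands next to the carbonyl carbon and bears one hydrogen. C1 bears the chlorine atom and is joined on its other side to the chain of three methylene groups that closes the ring back to the carbonyl carbon. The two ends of the reacting double bond therefore differ in what they carry: a hydrogen and a carbonyl neighbour on one, a chlorine and an alkyl chain on the other.

The whole change is `[CH2:5]=[CH:7][CH:6]=[CH2:2].O=C1CCC[C:1](Cl)=[CH:3]1>>O=C1CCC[C@:1]2(Cl)[CH2:2][CH:6]=[CH:7][CH2:5][C@H:3]12`. Two bonds form: C5-C3 is a new bond, and C2-C1 is a new bond. C7-C6 rises to a double bond. C5-C7 drops to a single bond, C6-C2 drops to a single bond, and C3-C1 drops to a single bond. The reacting atoms form a ring of six atoms at the transition state, and the product `O=C1CCC[C@]2(Cl)CC=CC[C@H]12` is a fused pair of six-membered rings in which the chlorine sits on one ring-fusion carbon and a hydrogen on the other.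

The fork lies in the approach and in nothing else that the drawing shows. Both paths make and change the same six bonds, and the product side is drawn alike for both; one path goes by the name exo, the other by the name endo. Three questions are open. How long are the two new bonds at each transition state? How high is each barrier from the common zero? And in which respects do the two transition states differ at all?

The exo path is taken up at its saddle point, where the matter of interest is the pair of new bonds, one to the carbon with the hydrogen and one to the carbon with the chlorine. In the optimised structure, C2-C1 at the exo transition state, 2.20 Å, is shorter than C5-C3, 2.32 Å. The endo path poses the same question of the same two bonds, and there C5-C3 at the endo transition state, 2.29 Å, is longer than C2-C1, 2.21 Å. How far along the way from reactants to product do these structures stand? For what follows, bond orders are Wiberg bond orders in the IAO basis, at B3LYP-D3(BJ)/def2-SVP. By that measure, the transition state is early in both paths.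

The energies come next, and their convention is fixed once: what follows is electronic energy at ωB97M-V/def2-TZVP on geometries from B3LYP-D3(BJ)/def2-SVP in the gas phase wherever nothing else is named, with each barrier counted from the separated molecules. Counted in this way, the barrier in electronic energy above the separated molecules at ωB97M-V/def2-TZVP//B3LYP-D3(BJ)/def2-SVP in the gas phase on the endo path, 24.5 kcal/mol, and that on the exo path, 24.8 kcal/mol, are about the same. The gap is then stated on its own terms: the barrier in electronic energy above the separated molecules at ωB97M-V/def2-TZVP//B3LYP-D3(BJ)/def2-SVP in the gas phase of the exo path and that of the endo path lie 0.3 kcal/mol apart, which counts as about the same. As to a verdict, the endo path and the exo path lie too close to name a winner.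

What sets the two transition states apart? Side by side, the two paths are about the same in the C5-C3 distance, the C2-C1 distance, the mean share of their change in bond order that the two forming bonds have made and the synchronicity, all at the transition state. The energy released on reaching the bicyclic ketone is the next quantity to ask about, and the calculation finds that the reaction energy in electronic energy between the separate, relaxed molecules of the two sides at ωB97M-V/def2-TZVP//B3LYP-D3(BJ)/def2-SVP in the gas phase on the endo path, -44.2 kcal/mol, and that on the exo path, -43.6 kcal/mol, are about the same. The last question is what the barriers look like at the level of the geometries themselves, where the barrier in electronic energy above the separated molecules at B3LYP-D3(BJ)/def2-SVP in the gas phase on the endo path, 17.7 kcal/mol, and that on the exo path, 18.3 kcal/mol, are about the same.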